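Which bonds change in the step `C[Si](C)(C)O[C:7]1=[CH:8][C:4](=O)[C@H:6]1C#N>>C[Si](C)(C)O/[C:7]([CH:8]=[C:4]=O)=[CH:6]\C#N`, what stands at its reacting atoms, and what margin does its class call for on a further step? C4-C6 has to be broken. C7-C6 rises to a double bond, C4-C8 rises to a double bond, and C8-C7 drops to a single bond. The step drawn here, read from left to right, is an electrocyclic ring opening of a cyclobutenone to a vinylketene. The reactant is a four-membered carbocycle with a ketone group in the ring. C4 is the carbonyl carbon of that ketone, bonded to C6 and C8. C8 carries one hydrogen and is doubly bonded to C7. C7 bears the trimethylsilyloxy group through its oxygen. C6 bears the cyano group and one hydrogen, and it is drawn as a stereocentre. The product is an open chain in which the carbons run C4, C8, C7, C6, with the cyano group on C6. C4 stands at the end of the chain as the central carbon of a ketene unit, doubly bonded to C8 and to its oxygen. C7 carries the trimethylsilyloxy group and is singly bonded to C8. The double bond C7-C6 is drawn with a fixed geometry. Electronic energies in the gas phase are used throughout; one set of geometries, optimised at B3LYP-D3(BJ)/def2-SVP, serves both levels; by reaction energy is meant the difference between the minima at the two ends of the path. At M06-2X/def2-TZVP this step's reaction energy is -3.3 kcal/mol; at ωB97M-V/def2-TZVP it is -1.1 kcal/mol; that is a shift of +2.2 kcal/mol. Among the 127 steps counted for this class, the shift has its median at +2.6 kcal/mol; +2.1 kcal/mol to +3.4 kcal/mol holds eight of ten; this step is among those counted and lies inside that span. With a further step of this class in hand, add 2.6 kcal/mol to its reaction energy at M06-2X/def2-TZVP to estimate the one at ωB97M-V/def2-TZVP, allowing 0.8 kcal/mol, as far as that span reaches from the median; the margin tells how well the one level can stand in for the other in this class, not how accurate either is. On this step: -3.3 kcal/mol plus 2.6 kcal/mol gives -0.7 kcal/mol, where ωB97M-V/def2-TZVP gives -1.1 kcal/mol, 0.4 kcal/mol away, inside the margin.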